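Picture yourself with nothing but two drawings in front of you. On seeing them, the forecaster thought of a forced closure inside one molecule. The starting ring is `C[C:4]1=[CH:9][NH:3]C(N)NC1=O`, and what comes out is `C[C@:4]12C(=O)N[C@@H](N)[N@H+:3]1[CH-:9]2`. What can you read off the drawings? N3 is already bonded to C9, and C9 is doubly bonded to C4, which bears a methyl group and the amide carbonyl carbon. The N3-C4 bond forms, so a small ring of N3, C4 and C9 is fused onto what is now a five-membered ring. In the product drawing N3 carries a positive formal charge and C9 a negative one.

How did the reasoning go from there? The forecaster reasoned that the lone pair on N3 would be spread over the double bond and the carbonyl group, and that it should therefore be a poor nucleophile. It reasoned that C4 should already be rich in electrons as the target of the attack. The forecaster argued that the negative charge on C9 would have no group to steady it, since C4 would become saturated and could pass nothing on from the carbonyl. The forecaster concluded that the product should lie high above the reactant and that the climb should be correspondingly steep. From that it inferred a saddle point that should look like the product, with the new bond expected to be close to its final length and the separation of charge expected to be largely in place.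

Now to the computed path. You begin with geometry, at the one bond that is drawn as new. The optimised saddle point, whose reacting atoms form a ring of three atoms, shows an N3-C4 distance of 1.79 Å at the transition state. On that length, the forecast of 1.80 Å for N3-C4 was 0.01 Å too long, which counts as a hit. For reference, the closed ring has an N3-C4 distance of 1.48 Å at the product end of the path. The saddle point carries a single imaginary frequency of 633i cm-1, and the path has a single stage.

How much does the climb cost? A convention comes before any energy: what follows is electronic energy at ωB97M-V/def2-TZVP on geometries from B3LYP-D3(BJ)/def2-SVP in the gas phase wherever nothing else is named, with each barrier counted from the minimum at the reactant end of the path. The calculation finds a 76.9 kcal/mol barrier in electronic energy above the minimum at the reactant end of the path at ωB97M-V/def2-TZVP//B3LYP-D3(BJ)/def2-SVP in the gas phase. The blind forecast of 75.0 kcal/mol for the barrier in electronic energy above the minimum at the reactant end of the path at ωB97M-V/def2-TZVP//B3LYP-D3(BJ)/def2-SVP in the gas phase was 1.9 kcal/mol too low, which counts as a hit. The other end of the path stands at a reaction energy of 63.6 kcal/mol in electronic energy between the minima at the two ends of the path at ωB97M-V/def2-TZVP//B3LYP-D3(BJ)/def2-SVP in the gas phase.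

How far has the bonding come at the top? One more convention: charges are IAO charges and bond orders are Wiberg bond orders in the IAO basis, at B3LYP-D3(BJ)/def2-SVP. The three ring bonds show an N3-C4 bond order of 0.56 at the transition state, a C4-C9 bond order of 1.22 and an N3-C9 bond order of 0.92. Measured as progress, N3-C4 has made 59% of its change in bond order. Where, then, does the saddle point sit along the path? Here the blind forecast that the transition state would be late does not hold: the saddle point is central.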